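`C[C:4]1=[C:1](c2ccc(F)cc2)[CH2:10][CH:8]=[CH:6][CH2:9]1`

In the six-membered ring of the reactant, each of the two methylene carbons, C9 and C10, has a substituted alkene carbon beside it: C4, with its methyl group, is bonded to C9, and C1, with its para-fluorophenyl group, is bonded to C10. The other ring neighbours of the methylene carbons, C6 and C8, each bear one hydrogen. The reaction as drawn is `C[C:4]1=[C:1](c2ccc(F)cc2)[CH2:10][CH:8]=[CH:6][CH2:9]1>>C[c:4]1[c:1](-c2ccc(F)cc2)[cH:10][cH:8][cH:6][cH:9]1.[H][H]`. As drawn, from left to right, this step is a loss of dihydrogen from a cyclohexa-1,4-diene to an arene. The ring double bonds are C1-C4 and C6-C8, and two ring carbons separate C9 from C10 on each side of the ring. Each methylene carbon gives up one hydrogen: the H10-C10 bond breaks, the C9-H9 bond breaks, and the H10-H9 bond forms in dihydrogen. The ring bonds C10-C1, C10-C8, C4-C9 and C9-C6, single as drawn in the reactant, gain double-bond character. Drawn double in the reactant, C1-C4 and C6-C8 become bonds of the new arene ring of `C[c:4]1[cH:9][cH:6][cH:8][cH:10][c:1]1-c1ccc(F)cc1`, in which C9 and C10 each bear a single hydrogen. The geometries come from B3LYP-D3(BJ)/def2-SVP; the barriers, electronic energies in the gas phase, count from the reactant at its lowest located minimum. The barrier of this step: 45.3 kcal/mol at B3LYP-D3(BJ)/def2-SVP; 45.8 kcal/mol at B3LYP-D3(BJ)/def2-TZVP; the move, +0.5 kcal/mol. Over 100 steps of the class, computed alike, that change has a median of +0.4 kcal/mol; its middle eight tenths run from +0.2 kcal/mol to +0.6 kcal/mol: this step lies inside that span. The barrier at B3LYP-D3(BJ)/def2-TZVP of a next step computed alike is estimated by its barrier at B3LYP-D3(BJ)/def2-SVP with the class's median added, give or take 0.2 kcal/mol: eight of ten or more of the counted steps lay inside. Left as it stands, this step's 45.3 kcal/mol at B3LYP-D3(BJ)/def2-SVP lies 0.5 kcal/mol from its barrier at B3LYP-D3(BJ)/def2-TZVP; with the median added the sum reads 45.7 kcal/mol and misses by 0.1 kcal/mol: within the allowance. The 100 steps counted include this step.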